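The bonds to be made and broken come first, and they stand in `CC(C)/[CH:5]=[S+:3]/[O-:6].C1CC1[C:7]#[CH:1]>>CC(C)[C@H:5]1[S:3][O:6][CH:1]=[C:7]1C1CC1`. Two new bonds form, C5-C7 and O6-C1. C5-S3 drops to a single bond, and C7-C1 goes from a triple to a double bond. The product ring holds five atoms, C5, S3, O6, C1 and C7, with the isopropyl group on C5 and the cyclopropyl group on C7.

As drawn, from left to right, this step is a 1,3-dipolar cycloaddition of a sulfine (a thiocarbonyl oxide) to an alkyne.

A sceptic wants two things settled before accepting any number for this step. How high is its barrier? And when one saddle point can be quoted as several numbers, which kind of energy is being quoted, and counted from where? A convention has to be named: what follows is electronic energy at ωB97M-V/def2-TZVP on geometries from B3LYP-D3(BJ)/def2-SVP in the gas phase wherever nothing else is named, with each barrier counted from the separated molecules.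

On that footing the saddle point carries a barrier in electronic energy above the separated molecules at ωB97M-V/def2-TZVP//B3LYP-D3(BJ)/def2-SVP in the gas phase that comes to 23.4 kcal/mol. A bare electronic energy leaves the vibrations out of account. What happens once they enter through the zero-point energy? With zero-point energy counted, the step has a barrier in electronic energy with zero-point energy above the separated molecules at ωB97M-V/def2-TZVP//B3LYP-D3(BJ)/def2-SVP in the gas phase that comes to 24.6 kcal/mol. Does enthalpy tell a different story? The step now shows a barrier in enthalpy above the separated molecules at ωB97M-V/def2-TZVP//B3LYP-D3(BJ)/def2-SVP in the gas phase that comes to 24.0 kcal/mol. Taken as a shift, going from electronic energy to enthalpy at B3LYP-D3(BJ)/def2-SVP in the gas phase moves the barrier, counted from the separated molecules, by 0.7 kcal/mol, which counts as about the same.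

Free energy is the next test, and here the calculation finds a barrier in free energy (harmonic, 1 atm) above the separated molecules at ωB97M-V/def2-TZVP//B3LYP-D3(BJ)/def2-SVP in the gas phase that comes to 37.2 kcal/mol. Taken as a shift, going from electronic energy to free energy (harmonic, 1 atm) at B3LYP-D3(BJ)/def2-SVP in the gas phase raises the barrier, counted from the separated molecules, by 13.8 kcal/mol. But how are the soft vibrations treated in that number? The treatment of low modes after Grimme gives each vibration an entropy between that of a harmonic oscillator and that of a free rotor, closer to the rotor the softer the vibration, while zero-point energy and enthalpy stay harmonic. How far does that choice reach here? The step then carries a barrier in free energy (low modes after Grimme, 1 atm) above the separated molecules at ωB97M-V/def2-TZVP//B3LYP-D3(BJ)/def2-SVP in the gas phase that comes to 38.0 kcal/mol.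

One question remains, the standard state. With harmonic vibrations, the step has a barrier in free energy (harmonic, 1 M) above the separated molecules at ωB97M-V/def2-TZVP//B3LYP-D3(BJ)/def2-SVP in the gas phase that comes to 35.3 kcal/mol. With both choices made at once, the calculation arrives at a barrier in free energy (low modes after Grimme, 1 M) above the separated molecules at ωB97M-V/def2-TZVP//B3LYP-D3(BJ)/def2-SVP in the gas phase that comes to 36.1 kcal/mol.

Where does the step lead? The step has a reaction energy of -47.7 kcal/mol in electronic energy between the minima at the two ends of the path at ωB97M-V/def2-TZVP//B3LYP-D3(BJ)/def2-SVP in the gas phase. The path shows a reaction energy of -57.3 kcal/mol in electronic energy between the minima at the two ends of the path at B3LYP-D3(BJ)/def2-SVP in the gas phase.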